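`[H]/N=[C:8](/C)[N:6](N)[C:2](/C=N/[H])=[CH2:5]`

I start with the bonds. C8-C5 forms. N6-C8 breaks. That is the core of the step, and I write it out whole: `[H]/N=[C:8](/C)[N:6](N)[C:2](/C=N/[H])=[CH2:5]>>[H]/N=[C:8](/C)[CH2:5][C:2](/C=N/[H])=[N:6]/N`.

Now I read the reactant, `[H]/N=[C:8](/C)[N:6](N)[C:2](/C=N/[H])=[CH2:5]`. N6 carries three things: an amino group, the carbon C8 and the carbon C2. C8 is an imine carbon with a methyl group on it. C2 bears an imine side arm and is double-bonded to the methylene carbon C5. I commit to that reading.

Next the product, `[H]/N=[C:8](/C)[CH2:5][C:2](/C=N/[H])=[N:6]/N`. C8 has left N6 and now sits on C5. C2-C5 drops to a single bond. N6-C2 rises to a double bond. N6 keeps its amino group. So the group on C8 migrates from nitrogen to carbon across the three atoms N6, C2 and C5.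

What does the saddle point look like? At the transition state the reacting atoms N6, C2, C5 and C8 form a ring of four atoms. The saddle point and both minima were optimised at B3LYP-D3(BJ)/def2-SVP. The other levels are single points on those geometries.

Now my questions. How high is the barrier of this migration? What does the dispersion term do to it? What does a change of level do to it?

I need a convention before any energy: what follows is electronic energy at B3LYP-D3(BJ)/def2-SVP in the gas phase wherever nothing else is named, with each barrier counted from the minimum at the reactant end of the path.

The shifts come next. I take the dispersion term: at B3LYP-D3(BJ)/def2-SVP, in electronic energy, the D3(BJ) dispersion term moves the barrier, counted from the minimum at the reactant end of the path, by 0.5 kcal/mol, which counts as about the same. Then the other level, where going from B3LYP-D3(BJ)/def2-SVP to ωB97M-V/def2-TZVP//B3LYP-D3(BJ)/def2-SVP, in electronic energy in the gas phase, raises the barrier, counted from the minimum at the reactant end of the path, by 2.1 kcal/mol.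

Now the barriers themselves, level by level: with the saddle point and the minima on both sides kept as optimised at B3LYP-D3(BJ)/def2-SVP, the barrier in electronic energy above the minimum at the reactant end of the path in the gas phase comes to 54.9 kcal/mol at B3LYP-D3(BJ)/def2-SVP, 54.4 kcal/mol at B3LYP/def2-SVP and 57.1 kcal/mol at ωB97M-V/def2-TZVP.

One question remains. Where does the product lie against the reactant? For the geometry's own level the computation yields a -8.4 kcal/mol reaction energy in electronic energy between the minima at the two ends of the path at B3LYP-D3(BJ)/def2-SVP in the gas phase. With the dispersion term left out I get a -9.4 kcal/mol reaction energy in electronic energy between the minima at the two ends of the path at B3LYP/def2-SVP//B3LYP-D3(BJ)/def2-SVP in the gas phase. The third level returns a -7.0 kcal/mol reaction energy in electronic energy between the minima at the two ends of the path at ωB97M-V/def2-TZVP//B3LYP-D3(BJ)/def2-SVP in the gas phase.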